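In `[H]/[N:3]=[CH:5]/C.C#[C:9][CH2:6][NH:1]CC>>CC[N:1]=[CH2:6].C#[C:9][CH:5](C)[NH2:3]` the bonds to be made are C5-C9 and N3-H1, and the bonds to be broken are C9-C6 and H1-N1. C6-N1 rises to a double bond, and C5-N3 drops to a single bond.

What moves, read from the structures? Two molecules go in and two come out, and they exchange two pieces. The ethynyl group, attached through C9, is bonded to the methylene carbon C6 on the left and to C5 on the right. C5 carries a methyl group on both sides. The hydrogen H1 is bonded to N1 on the left and to N3 on the right. N3 already carries one hydrogen, so it ends with two. N1 keeps its ethyl group and, on the right, is doubly bonded to C6, a methylene end.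

Where are these changes found? All six belong to the same step, and at its saddle point the reacting atoms C5, C9, C6, N1, H1 and N3 form a ring of six atoms. The saddle point and the minima on both sides were optimised at B3LYP-D3(BJ)/def2-SVP in gas phase. Every other level here is a single point on those geometries.

How high is this saddle point, and how far does the number differ from level to level? What follows is electronic energy at B3LYP-D3(BJ)/def2-SVP in the gas phase wherever nothing else is named, with each barrier counted from the separated molecules. The calculation gives this step a barrier in electronic energy above the separated molecules at B3LYP-D3(BJ)/def2-SVP in the gas phase that comes to 42.7 kcal/mol.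

What do the single points give for the same step? The next one brings a barrier in electronic energy above the separated molecules at B3LYP/def2-SVP//B3LYP-D3(BJ)/def2-SVP in the gas phase that comes to 49.6 kcal/mol. Then comes a barrier in electronic energy above the separated molecules at M06-2X/def2-TZVP//B3LYP-D3(BJ)/def2-SVP in the gas phase that comes to 54.5 kcal/mol. The series closes with a barrier in electronic energy above the separated molecules at ωB97M-V/def2-TZVP//B3LYP-D3(BJ)/def2-SVP in the gas phase that comes to 56.9 kcal/mol.

What separates the two sides of the equation in energy? The optimised structures come out with a reaction energy in electronic energy between the separate, relaxed molecules of the two sides at B3LYP-D3(BJ)/def2-SVP in the gas phase that comes to 1.7 kcal/mol. The single points, in the same order, begin with a reaction energy in electronic energy between the separate, relaxed molecules of the two sides at B3LYP/def2-SVP//B3LYP-D3(BJ)/def2-SVP in the gas phase that comes to 1.8 kcal/mol. Next stands a reaction energy in electronic energy between the separate, relaxed molecules of the two sides at M06-2X/def2-TZVP//B3LYP-D3(BJ)/def2-SVP in the gas phase that comes to 1.3 kcal/mol. The last entry is a reaction energy in electronic energy between the separate, relaxed molecules of the two sides at ωB97M-V/def2-TZVP//B3LYP-D3(BJ)/def2-SVP in the gas phase that comes to 1.4 kcal/mol.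

How large is the distance between the barrier on the optimised structures and each single point? Taking the levels in the same order, going from B3LYP-D3(BJ)/def2-SVP to B3LYP/def2-SVP//B3LYP-D3(BJ)/def2-SVP, in electronic energy in the gas phase, raises the barrier, counted from the separated molecules, by 6.9 kcal/mol. For the second single point, going from B3LYP-D3(BJ)/def2-SVP to M06-2X/def2-TZVP//B3LYP-D3(BJ)/def2-SVP, in electronic energy in the gas phase, raises the barrier, counted from the separated molecules, by 11.8 kcal/mol. For the third, going from B3LYP-D3(BJ)/def2-SVP to ωB97M-V/def2-TZVP//B3LYP-D3(BJ)/def2-SVP, in electronic energy in the gas phase, raises the barrier, counted from the separated molecules, by 14.2 kcal/mol.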